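What is the barrier of the step `O=[N+]([O-])[C@@H]1[C@@H](C(F)(F)F)[C@@H:2]2[CH:9]=[N:5][C@H:4]1[N:1]=[N:3]2>>O=[N+]([O-])[C@@H]1[C@@H](C(F)(F)F)[CH:2]=[CH:9][N:5]=[CH:4]1.[N:3]#[N:1]`, and how does the quoted number depend on the kind of energy?

The two bonds that have to break are C2-N3 and N1-C4, the links that tie the two nitrogen atoms to the carbons. These two atoms leave as dinitrogen, `N#N`. In the same step C2-C9 rises to a double bond, C4-N5 rises to a double bond, and N5-C9 drops to a single bond. The nitro group and the trifluoromethyl group stay on their carbons, and the ring left behind in `O=[N+]([O-])[C@H]1[CH:4]=[N:5][CH:9]=[CH:2][C@@H]1C(F)(F)F` holds N5.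

The step drawn here, read from left to right, is a retro-Diels-Alder loss of dinitrogen from the bridged adduct of an azine and an alkene or allene.

How high is the saddle point above the reactant, how does that height read in each kind of energy, and where does the step end?

To answer this, a convention is needed: the level is ωB97M-V/def2-TZVP//B3LYP-D3(BJ)/def2-SVP in the gas phase, the energies are given in electronic energy and a barrier is counted from the reactant at its lowest located minimum, unless something else is named. The bare electronic energy comes first, and for it the calculation finds a 10.6 kcal/mol barrier at ωB97M-V/def2-TZVP//B3LYP-D3(BJ)/def2-SVP in the gas phase, in electronic energy, above the reactant at its lowest located minimum.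

Zero-point energy is the next term to enter, and with it the step has an 8.7 kcal/mol barrier at ωB97M-V/def2-TZVP//B3LYP-D3(BJ)/def2-SVP in the gas phase, in electronic energy with zero-point energy, above the reactant at its lowest located minimum. For the geometry method, the barrier, counted from the reactant at its lowest located minimum, falls by 1.9 kcal/mol when electronic energy with zero-point energy takes the place of electronic energy at B3LYP-D3(BJ)/def2-SVP in the gas phase.

The enthalpy of activation is the enthalpy difference between the saddle point and the reactant, which is the electronic difference corrected for zero-point and thermal energy at constant pressure. In this kind of energy the step shows an 8.9 kcal/mol barrier at ωB97M-V/def2-TZVP//B3LYP-D3(BJ)/def2-SVP in the gas phase, in enthalpy, above the reactant at its lowest located minimum.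

Free energy comes next, first with every vibration treated as harmonic, and the step then has an 8.3 kcal/mol barrier at ωB97M-V/def2-TZVP//B3LYP-D3(BJ)/def2-SVP in the gas phase, in free energy (harmonic, 1 atm), above the reactant at its lowest located minimum. With the treatment of the low modes changed, the calculated value is an 8.4 kcal/mol barrier at ωB97M-V/def2-TZVP//B3LYP-D3(BJ)/def2-SVP in the gas phase, in free energy (low modes after Grimme, 1 atm), above the reactant at its lowest located minimum.

The standard state is the remaining setting. Under the molar standard state, the harmonic treatment gives an 8.3 kcal/mol barrier at ωB97M-V/def2-TZVP//B3LYP-D3(BJ)/def2-SVP in the gas phase, in free energy (harmonic, 1 M), above the reactant at its lowest located minimum. The low-mode treatment gives an 8.4 kcal/mol barrier at ωB97M-V/def2-TZVP//B3LYP-D3(BJ)/def2-SVP in the gas phase, in free energy (low modes after Grimme, 1 M), above the reactant at its lowest located minimum.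

The step has a reaction energy of -35.7 kcal/mol at B3LYP-D3(BJ)/def2-SVP in the gas phase, in electronic energy, between the minima at the two ends of the path. It also has a reaction energy of -37.4 kcal/mol at ωB97M-V/def2-TZVP//B3LYP-D3(BJ)/def2-SVP in the gas phase, in electronic energy, between the minima at the two ends of the path.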